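One bond has to be made in `COC(OC)/[N:6]=[C:1](\C)[N:9]=[N+:4]=[N-:7]>>COC(OC)[n:6]1[c:1](C)[n:9][n:4][n:7]1`, N6-N7, and none has to be broken outright; the other three changes at the reacting atoms are changes of bond order. These three are N6-C1, C1-N9 and N4-N7. The reactant `COC(/[N:6]=[C:1](\C)[N:9]=[N+:4]=[N-:7])OC` is an azide: a chain of three nitrogens, N9, N4 and N7, is attached through N9 to C1. N4 carries a formal positive charge and the terminal N7 a formal negative one. C1 also bears a methyl group and is double-bonded to N6, an imine nitrogen that carries the dimethoxymethyl group. As drawn, the dimethoxymethyl group stands on the same side of the N6-C1 double bond as the methyl group, and the azide chain stands on the opposite side. Read along the bonds, the five labelled atoms make an open chain, N6, C1, N9, N4, N7, with N6 and N7 as its two ends. A bond between these two ends closes the chain on itself, so no second molecule is needed. The product `COC(OC)[n:6]1[n:7][n:4][n:9][c:1]1C` is a tetrazole, a five-membered ring of four nitrogens and one carbon. Going round it from N6, the atoms run C1, N9, N4, N7 and back to N6. N6 has two neighbours in the reactant, C1 and the carbon of the dimethoxymethyl group, and three in the product, where N7 is added. N7 goes from one neighbour, N4, to two, N4 and N6. C1, N9 and N4 keep the neighbours they had. The product as drawn bears no formal charges. The methyl group and the dimethoxymethyl group stay on C1 and N6, and none of their own bonds changes. What does it cost to close N6-N7?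

Each number in a solvent rests on single points at the gas-phase geometries, in electronic energy at B3LYP-D3(BJ)/def2-SVP, and is set against the gas phase; the barrier is counted from the minimum at the reactant end of the path; up to 0.5 kcal/mol counts as about the same. For this closure of N6-N7 the calculation gives a barrier of 15.2 kcal/mol in the gas phase. In acetonitrile the conductor-like model lowers the barrier by 0.4 kcal/mol and SMD lowers it by 1.2 kcal/mol: the first counts as about the same as in the gas phase. In toluene the conductor-like model lowers the barrier by 0.2 kcal/mol and SMD lowers it by 0.9 kcal/mol: the first counts as about the same as in the gas phase. Acetonitrile and toluene leave the barrier about where the other does, 0.2 kcal/mol apart, both in the conductor-like model. The charges are IAO charges. The labelled atoms are the imine nitrogen N6, the imine carbon C1 and the azide nitrogens N9, N4 and N7; at them N6-N7 forms, N6-C1 drops to a single bond, C1-N9 gains double-bond character and the computed order of N4-N7 changes. At the transition state the labelled atoms bear 0.29 e less charge, signs aside, than at the reactant end of the path. Of every 100 steps computed alike whose labelled atoms bear over 0.10 e less charge, signs aside, at the transition state, acetonitrile in the conductor-like model lowers the barrier in 31, leaves it about the same in 36 and raises it in 33: this step is one of the 36 with about the same barrier; in SMD acetonitrile lowers this step's barrier.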